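On seeing `FC(F)[CH2:6][OH:9].C[C:7](C)=[N:2]c1ccccc1F>>FC(F)[CH:6]=[O:9].C[CH:7](C)[NH:2]c1ccccc1F`, the forecaster pictured one concerted cyclic arrangement: H6 would go from C6 to C7 while H9 would go from O9 to N2. As drawn, from left to right, this step is an uncatalysed transfer of two hydrogens from an alcohol to an imine. Partner A is `[OH:9][CH2:6]C(F)F`, which bears H9, C6, H6 and O9, and partner B is `C[C:7](C)=[N:2]c1ccccc1F`, which bears N2 and C7.

Read the drawing with me. Partner A carries a difluoromethyl group on C6. Partner B carries two methyl groups on C7 and a fluorinated aryl ring on N2. As drawn, H6-C6 and O9-H9 break, H6-C7 and H9-N2 form, C6-O9 rises to a double bond and C7-N2 drops to a single bond.

What would those fluorines do? The forecaster reasoned that the difluoromethyl group should pull density from C6 and make the hydride half reluctant. It reasoned that the same fluorines should make the hydroxyl more acidic, so that H9 would move easily and run ahead. The forecaster expected H6-C6 to be stretched clearly past its normal length and expected O9-H9 to be only moderately elongated. How high would the climb be? The forecaster reasoned that the step should get no help from a catalyst or a polar medium. It reasoned that holding the cyclic arrangement should add an entropic cost. And the shape of the saddle point? The forecaster judged that the overall energy change should be close to neutral and that the two transfers should be out of step. The forecaster concluded that the transition state would be central.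

Now over to the calculation, and to the climb. Energies are given in free energy (harmonic, 1 atm) at B3LYP-D3(BJ)/def2-SVP in the gas phase and a barrier is counted from the complex of the two partners, unless something else is named. What does each partner pay to reach the saddle point? The electronic distortion energy of partner B at B3LYP-D3(BJ)/def2-SVP in the gas phase, 11.1 kcal/mol, is smaller than that of partner A, 90.1 kcal/mol. Now the number you came for, the climb from the complex: the calculation arrives at a barrier of 31.3 kcal/mol above the complex of the two partners, in free energy (harmonic, 1 atm) at B3LYP-D3(BJ)/def2-SVP in the gas phase. The blind forecast of 37.0 kcal/mol for the barrier in free energy (harmonic, 1 atm) above the complex of the two partners at B3LYP-D3(BJ)/def2-SVP in the gas phase proved 5.7 kcal/mol too high.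

Let us open up the saddle point itself. It has a single imaginary frequency of 600i cm-1, and the path runs in one stage. What moves in that mode? H6-C7 makes up 43% of the stretching of the four forming and breaking bonds in the imaginary mode, and O9-H9 makes up 30% of the stretching of the four forming and breaking bonds in the imaginary mode. Likewise, H6-C6 makes up 23% of the stretching of the four forming and breaking bonds in the imaginary mode, and H9-N2 makes up 4% of the stretching of the four forming and breaking bonds in the imaginary mode.

Now take the bond that H6 leaves. Compare H6-C6 measuring 1.11 Å at the reactant end of the path with H6-C6 measuring 1.26 Å at the transition state. The forecast of 1.38 Å for H6-C6 proved 0.12 Å too long. Turn to the hydroxyl bond and you read O9-H9 measuring 0.99 Å at the reactant end of the path and O9-H9 measuring 1.57 Å at the transition state. The forecast of 1.20 Å for O9-H9 proved 0.37 Å too short. And where the two hydrogens arrive? You find H6-C7 measuring 1.50 Å beside H6-C7 measuring 1.12 Å at the product end of the path, and then H9-N2 measuring 1.08 Å at the transition state beside H9-N2 measuring 1.02 Å at the product end of the path.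

You need a scale now. By bond order is meant the Wiberg bond order in the IAO basis, by charge the IAO charge. How far has each bond come? The bond order of H6-C7 at the transition state, 0.32, is smaller than that of H9-N2, 0.71, and the bond order of H6-C6 at the transition state, 0.58, is larger than that of O9-H9, 0.17. On the scale of each bond's own change, H6-C7 stands at 35% of its change in bond order at the transition state, and H9-N2 stands at 77% of its change in bond order. On the breaking side, H6-C6 stands at 38% of its change in bond order, and O9-H9 stands at 78% of its change in bond order. Watch the sequence along the path: along the path H6-C6 lags behind O9-H9, and along the path O9-H9 and H9-N2 change together. The four forming and breaking bonds have made 57% of their change in bond order on average at the transition state. The blind forecast that the transition state would be central holds: the transition state is central. On the same geometries the more reliable ωB97M-V/def2-TZVP puts this step's barrier 7.4 kcal/mol higher than B3LYP-D3(BJ)/def2-SVP does.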